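`CC[N:4]=[N+:5]=[N-:8].FC(F)(F)[C:1]#[N:9]`

An ethyl group sits on N4 and a trifluoromethyl group on C1 in `CC[N:4]=[N+:5]=[N-:8].FC(F)(F)[C:1]#[N:9]>>CC[n:4]1[n:5][n:8][n:9][c:1]1C(F)(F)F`. N4 is bonded to N5, and N5 to the terminal N8, which carries the formal negative charge. C1 is triply bonded to N9. Two bonds form, N4-C1 and N8-N9. The product holds a five-membered ring of four nitrogens and one carbon, with the ethyl group and the trifluoromethyl group on neighbouring ring atoms.

As drawn, from left to right, this step is a 1,3-dipolar cycloaddition of an organic azide to a nitrile.

What is the barrier of this step? And how far does that number move with the kind of energy and with the level of theory?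

The height comes first, and it needs a convention: energies are given in electronic energy at ωB97M-V/def2-TZVP//B3LYP-D3(BJ)/def2-SVP in the gas phase, unless something else is named, and a barrier is counted from the separated molecules. The calculation assigns the step a 17.0 kcal/mol barrier in electronic energy above the separated molecules at ωB97M-V/def2-TZVP//B3LYP-D3(BJ)/def2-SVP in the gas phase.

What does zero-point energy do to that number? With zero-point energy included, the step has an 18.0 kcal/mol barrier in electronic energy with zero-point energy above the separated molecules at ωB97M-V/def2-TZVP//B3LYP-D3(BJ)/def2-SVP in the gas phase. Going from electronic energy to electronic energy with zero-point energy at B3LYP-D3(BJ)/def2-SVP in the gas phase moves the barrier, counted from the separated molecules, by 1.0 kcal/mol, which counts as about the same.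

And enthalpy? In enthalpy the step shows a 17.4 kcal/mol barrier in enthalpy above the separated molecules at ωB97M-V/def2-TZVP//B3LYP-D3(BJ)/def2-SVP in the gas phase. Going from electronic energy to enthalpy at B3LYP-D3(BJ)/def2-SVP in the gas phase moves the barrier, counted from the separated molecules, by 0.4 kcal/mol, which counts as about the same.

What of the free energy? The free energy of activation is the free energy of the saddle point minus the free energy of the separated molecules in the same standard state. The harmonic treatment gives a 30.1 kcal/mol barrier in free energy (harmonic, 1 atm) above the separated molecules at ωB97M-V/def2-TZVP//B3LYP-D3(BJ)/def2-SVP in the gas phase. Going from electronic energy to free energy (harmonic, 1 atm) at B3LYP-D3(BJ)/def2-SVP in the gas phase raises the barrier, counted from the separated molecules, by 13.1 kcal/mol.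

Does the treatment of the low modes matter? After Grimme, the computed value is a 30.7 kcal/mol barrier in free energy (low modes after Grimme, 1 atm) above the separated molecules at ωB97M-V/def2-TZVP//B3LYP-D3(BJ)/def2-SVP in the gas phase. Going from electronic energy to free energy (low modes after Grimme, 1 atm) at B3LYP-D3(BJ)/def2-SVP in the gas phase raises the barrier, counted from the separated molecules, by 13.7 kcal/mol.

What remains is the standard state. In the harmonic treatment, the step now has a 28.2 kcal/mol barrier in free energy (harmonic, 1 M) above the separated molecules at ωB97M-V/def2-TZVP//B3LYP-D3(BJ)/def2-SVP in the gas phase. With the low modes after Grimme, it has a 28.8 kcal/mol barrier in free energy (low modes after Grimme, 1 M) above the separated molecules at ωB97M-V/def2-TZVP//B3LYP-D3(BJ)/def2-SVP in the gas phase. Going from electronic energy to free energy (harmonic, 1 M) at B3LYP-D3(BJ)/def2-SVP in the gas phase raises the barrier, counted from the separated molecules, by 11.2 kcal/mol, and going from electronic energy to free energy (low modes after Grimme, 1 M) at B3LYP-D3(BJ)/def2-SVP in the gas phase raises the barrier, counted from the separated molecules, by 11.8 kcal/mol.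

What happens when the geometries stay and the level of theory changes? The barrier in electronic energy above the separated molecules in the gas phase, always with the saddle point and the minima on both sides as optimised at B3LYP-D3(BJ)/def2-SVP, comes to 11.4 kcal/mol at B3LYP-D3(BJ)/def2-SVP, 14.6 kcal/mol at M06-2X/6-31G(d), 19.2 kcal/mol at M06-2X/def2-TZVP, 16.7 kcal/mol at ωB97X-D/6-311+G(d,p) and 17.0 kcal/mol at ωB97M-V/def2-TZVP. Each level can then be set against the one that produced the geometries. In the first pairing, going from B3LYP-D3(BJ)/def2-SVP to M06-2X/6-31G(d)//B3LYP-D3(BJ)/def2-SVP, in electronic energy in the gas phase, raises the barrier, counted from the separated molecules, by 3.2 kcal/mol. In the second, going from B3LYP-D3(BJ)/def2-SVP to M06-2X/def2-TZVP//B3LYP-D3(BJ)/def2-SVP, in electronic energy in the gas phase, raises the barrier, counted from the separated molecules, by 7.8 kcal/mol. In the third, going from B3LYP-D3(BJ)/def2-SVP to ωB97X-D/6-311+G(d,p)//B3LYP-D3(BJ)/def2-SVP, in electronic energy in the gas phase, raises the barrier, counted from the separated molecules, by 5.3 kcal/mol.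

Where does the step lead?

The path shows a reaction energy of -34.6 kcal/mol in electronic energy between the minima at the two ends of the path at B3LYP-D3(BJ)/def2-SVP in the gas phase.

The step has a reaction energy of -37.6 kcal/mol in electronic energy between the minima at the two ends of the path at ωB97M-V/def2-TZVP//B3LYP-D3(BJ)/def2-SVP in the gas phase.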